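`Br[c:1]1[cH:5][cH:7]o[cH:4]1.O=[N+]([O-])[CH:2]=[CH2:3]`

On seeing the two structures, the forecaster thought of a cycloaddition in which the five-membered oxygen ring supplies four carbons and the nitroalkene supplies two. It reasoned that the nitro group would make the methylene carbon C3 the electrophilic end of the alkene. The carbons next to the ring oxygen were expected to be the ends that give electrons. The forecaster concluded that C4-C3 would be the further developed of the two new bonds at the saddle point, and that C7-C2 would still be long there. In the forecaster's view the nitro group should stabilise the negative charge gathering on C2, and that was thought to permit a lopsided geometry. The forecaster judged that the exo arrangement would leave the slower bond somewhat longer still. For the barrier, the forecaster argued that the ring would have to give up its cyclic stabilisation, which should raise the cost. It reasoned that the nitro group would pull the cost back, and that the bromine on C1 should add only slightly to it. The forecaster pictured both new bonds as still long against their final single-bond values, with the ring only slightly puckered, and it concluded that the transition state would be early.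

The structures as drawn fix the bookkeeping. To name the molecules, partner A is `Br[c:1]1[cH:5][cH:7]o[cH:4]1`, which bears C1, C4, C5 and C7, and partner B is `[CH2:3]=[CH:2][N+](=O)[O-]`, which bears C2 and C3. The whole change is `Br[c:1]1[cH:5][cH:7]o[cH:4]1.O=[N+]([O-])[CH:2]=[CH2:3]>>O=[N+]([O-])[C@@H:2]1[C@@H:7]2O[C@@H:4]([C:1](Br)=[CH:5]2)[CH2:3]1`. Two carbon-carbon bonds form, C7-C2 and C4-C3. In the drawn product C5-C1 rises to a double bond, and C2-C3 drops to a single bond. The bromine stays on C1 and the nitro group stays on C2. The reacting atoms form a ring of six atoms at the transition state, and the approach treated is the exo one.

The first question is the geometry of the saddle point. The optimised structure has C7-C2 measuring 2.36 Å at the transition state. The forecast of 2.68 Å for C7-C2 was 0.32 Å too long. The other new bond joins the methylene carbon to the ring, and here the calculation finds C4-C3 measuring 1.95 Å. For this second distance, the forecast of 2.12 Å for C4-C3 was 0.17 Å too long. At the far end both contacts have become ordinary bonds, with C7-C2 measuring 1.57 Å at the product end of the path and C4-C3 measuring 1.56 Å. The saddle point carries a single imaginary frequency of 500i cm-1, and of the stretching of the two forming bonds in the imaginary mode, C4-C3 makes up 72%.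

The next question is how high the saddle point lies. As a convention, barriers are counted from the separated molecules; unless something else is named they are given in electronic energy, in the gas phase, at ωB97X-D/def2-TZVP//B3LYP-D3(BJ)/def2-SVP. The climb to the exo saddle point appears as a barrier in electronic energy above the separated molecules at ωB97X-D/def2-TZVP//B3LYP-D3(BJ)/def2-SVP in the gas phase that comes to 17.4 kcal/mol. On the energy, the blind forecast of 17.5 kcal/mol for the barrier in electronic energy above the separated molecules at ωB97X-D/def2-TZVP//B3LYP-D3(BJ)/def2-SVP in the gas phase was 0.1 kcal/mol too high, which counts as a hit. The adduct is reached with a reaction energy of -16.2 kcal/mol in electronic energy between the separate, relaxed molecules of the two sides at ωB97X-D/def2-TZVP//B3LYP-D3(BJ)/def2-SVP in the gas phase.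

What remains is the place of the saddle point along the path, which is read from bond orders. Throughout, charges are IAO charges and bond orders are Wiberg bond orders in the IAO basis, at B3LYP-D3(BJ)/def2-SVP. In the bond-order analysis C4-C3 stands at 55% of its change in bond order at the transition state, while C7-C2 stands at 30% of its change in bond order. Over the pair, the two forming bonds have made 43% of their change in bond order on average. The remaining ring bonds give C5-C1 with a bond order of 1.51, C7-C5 with a bond order of 1.33 and C1-C4 with a bond order of 1.21. The analysis also yields a synchronicity of 0.71 at the transition state, and the path has a single stage. Regarding position, the blind forecast that the transition state would be early does not hold: the saddle point is central.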